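The ring of atoms in which the bonds change has six members at the saddle point, and those members can be picked out of the reaction as drawn: `Brc1ccc(/[CH:7]=[CH:3]/[CH2:2][O:8][CH:1]=[CH2:4])cc1>>Brc1ccc([C@@H:7]([CH2:4][CH:1]=[O:8])[CH:3]=[CH2:2])cc1`. The step drawn here, read from left to right, is a Claisen-type [3,3]-sigmatropic rearrangement of an allyl vinyl or allyl aryl ether, sulfide or amine.

The reactant, `[CH2:4]=[CH:1][O:8][CH2:2]/[CH:3]=[CH:7]/c1ccc(Br)cc1`, is an open chain that carries a benzene ring at one end. Read along the chain from its vinyl end, the terminal methylene carbon C4 is double-bonded to C1, C1 is bonded to O8, O8 to the methylene carbon C2, C2 to C3, and C3 is double-bonded to C7. Five of the six reacting atoms are carbon, and O8 is the one heteroatom among them. C4 bears two hydrogens, C1 one, C2 two, C3 one and C7 one. C7 also bears the aryl group, a phenyl ring with a bromine atom para to C7. That aryl group is the one substituent on the six atoms beyond the chain itself. The double bond C3-C7 is drawn trans.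

One bond forms: C4-C7 joins the two ends of the chain, and at the saddle point this contact closes the ring of six reacting atoms, which has the chair shape. One bond breaks: O8-C2, at the middle of the chain. The other four bonds change order. C1-O8 rises to a double bond, and C4-C1 drops to a single bond. On the other side of the ring, C2-C3 rises to a double bond, and C3-C7 drops to a single bond.

The product, `[CH2:2]=[CH:3][C@H:7]([CH2:4][CH:1]=[O:8])c1ccc(Br)cc1`, is again open-chained. O8 begins as an ether oxygen between C1 and C2 and ends as the carbonyl oxygen of an aldehyde, with C1 as the aldehyde carbon. C4 is now a methylene group between C1 and C7. C3 and C2 make up a new vinyl group, with C2 as its methylene end, and this group is joined to C7 through C3. C7 therefore holds four different groups: hydrogen, the bromophenyl group, the vinyl group and the methylene group C4 that carries the aldehyde. It is a stereocentre, drawn here as one enantiomer.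

Counted from the minimum at the reactant end of the path, the energies are electronic, at B3LYP-D3(BJ)/def2-SVP in the gas phase; how far a bond has come is measured by the share made of its change in Wiberg bond order from end to end of the path. 26.1 kcal/mol up to the saddle point, -11.6 kcal/mol from end to end of the path. The saddle point in numbers: C4-C7 2.39 Å (bond order 0.29) and O8-C2 2.00 Å (bond order 0.37). 45%: so far, on the mean, the two forming and breaking bonds have come at the saddle point; over 2,117 steps of the class, computed alike, the median is 44%, and the middle eight tenths run from 37% to 54%: this step lies inside that span. Halved at the median of their reaction energies, -16.3 kcal/mol, these steps show a median of 41% at the saddle points of the more downhill half and of 46% in the other half: in this class the bonds have come less far at the saddle points of the more downhill steps; this step is of the less downhill half. Three classes, computed alike and ordered by their median reaction energies, each with that median and, behind it, the median of how far the bonds have come at its saddle points: 223 steps of the kind a 1,3-dipolar cycloaddition of a nitrone to an alkyne: -43.3 kcal/mol, 31%; this step's own class, 2,117 steps: -16.3 kcal/mol, 44%; 210 steps of the kind a Diels-Alder reaction of an azine with an alkene: -7.0 kcal/mol, 42%. Within 10 points of the median of this step's class: there lie eight of ten or more of its steps, and so much a next step of the class has to allow for; less far the more downhill that next step is. At the more reliable ωB97M-V/def2-TZVP the median reaction energy for the Diels-Alder reaction of an azine with an alkene would be about -13 kcal/mol in place of -7.0 kcal/mol.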